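`C[n:7]1[n:5][n:3][c:9](-c2ccc(C(F)F)o2)[n:2]1`

Take the drawing of the starting tetrazole and read off what sits where. You have a five-membered ring of four nitrogens and one carbon. N7 carries a methyl group, and its neighbours in the ring are N5 and N2. C9 is the ring carbon, its neighbours in the ring are N3 and N2, and it carries a furan ring. That furan ring bears a difluoromethyl group. N2 sits between N7 and C9 and carries no group, and N3 and N5 are joined to each other and carry none either.

Here is the step as drawn: `C[n:7]1[n:5][n:3][c:9](-c2ccc(C(F)F)o2)[n:2]1>>C[N-:7][N+:2]#[C:9]c1ccc(C(F)F)o1.[N:5]#[N:3]`. The step drawn here, read from left to right, is a loss of dinitrogen from a 2,5-disubstituted tetrazole to a nitrile imine.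

What has to happen? Two bonds break, C9-N3 and N7-N5. N5 and N3 leave as dinitrogen, while N7, N2 and C9 stay joined in a chain with the methyl group at one end and the furan ring at the other.

What could you say from the structures alone? The forecaster reasoned that tetrazoles of this type fragment only under forcing conditions, and it inferred the size of the barrier from that. It reasoned that nitrogen-nitrogen single bonds in such rings should be weaker than carbon-nitrogen ones. So N7-N5 should lengthen first, with C9-N3 lagging. The transition state should lie roughly midway along the path. The forecaster expected a single stage through one transition state, with no intermediate on the way.

Now walk the path itself. The level is B3LYP-D3(BJ)/def2-SVP in the gas phase and the energies are given in electronic energy, unless something else is named; a barrier is counted from the minimum at the reactant end of the path. Charges are IAO charges and bond orders are Wiberg bond orders in the IAO basis.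

Keep your eye on the bonds at C9 and N7: at 3% of the stretch of the path in which the bonds change the electronic energy at B3LYP-D3(BJ)/def2-SVP in the gas phase is 10.9 kcal/mol above the minimum at the reactant end of the path, with C9-N3 at 1.38 Å (bond order 1.26), N7-N5 at 1.46 Å (1.15).

Where does the transition state lie? The transition state comes at 54% of the stretch of the path in which the bonds change. The blind forecast that the transition state would be central does not hold: judged by how far the bond changes have come at the transition state, 67% on average (under 40% early, over 60% late), the transition state is late; the per cent of the stretch says where it lies on the way, which is another measure.

How high is it? The calculation gives a 52.0 kcal/mol barrier in electronic energy above the minimum at the reactant end of the path at ωB97M-V/def2-TZVP//B3LYP-D3(BJ)/def2-SVP in the gas phase. On the path itself you have a 44.0 kcal/mol barrier in electronic energy above the minimum at the reactant end of the path at B3LYP-D3(BJ)/def2-SVP in the gas phase. The blind forecast of 40.0 kcal/mol for the barrier in electronic energy above the minimum at the reactant end of the path at B3LYP-D3(BJ)/def2-SVP in the gas phase lies 4.0 kcal/mol under the calculated value.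

Do N7-N5 and C9-N3 change together or one after the other? The blind forecast that N7-N5 would change before C9-N3 along the path stays open: the calculation does not settle it.

And the shape of the whole path? The forecast that the path would run in one stage holds: along the path the bonds change in one stage.

Turn again to C9 and N7: at 98% of the stretch of the path in which the bonds change the electronic energy at B3LYP-D3(BJ)/def2-SVP in the gas phase is 30.7 kcal/mol above the minimum at the reactant end of the path, with C9-N3 at 2.40 Å (bond order 0.08), N7-N5 at 2.53 Å (0.08).

The point at 98% of that stretch is not the path's end: its energy stands 8.7 kcal/mol above the minimum at the product end of the path. For the whole step, the calculation arrives at a reaction energy of 22.0 kcal/mol in electronic energy between the minima at the two ends of the path at B3LYP-D3(BJ)/def2-SVP in the gas phase.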